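Let me look at the drawing before anything else. One case anchors me: `c1ccc([N+:6](=[CH2:3])[O-:9])cc1.O=C[CH:7]=[CH2:2]>>O=C[C@H:7]1[CH2:3][N:6](c2ccccc2)[O:9][CH2:2]1`. The dipole is `[CH2:3]=[N+:6]([O-:9])c1ccccc1`. I read it as a nitrone. C3 is a methylene end, doubly bonded to N6. N6 carries the phenyl ring and a formal plus charge. O9 hangs on N6 with a formal minus charge. That dipole stays the same through the whole series. Only the alkene changes.

The alkene has two reacting carbons. C2 is a methylene end and carries only hydrogens. C7 carries the group that varies. The group sits directly on a reacting atom. That atom is the one that meets C3.

Which bonds change? Two bonds form: C3-C7 and O9-C2. C3-N6 drops to a single bond. C7-C2 drops to a single bond. The reacting atoms form a ring of five atoms: C3, N6, O9, C2 and C7. I check this against a product. `O=C[C@@H:7]1[CH2:2][O:9][N:6](c2ccccc2)[CH2:3]1` has N6 bearing the phenyl ring and C7 bearing the formyl group. Good. I commit to that picture for all five members.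

Now the partners. The formyl member brings `C=CC=O`, and the nitro member brings `C=C[N+](=O)[O-]`. The methyl member brings `C=CC`, the methoxy member `C=COC`, and the trifluoromethyl member `C=CC(F)(F)F`.

I sort them by the atom joined to C7. That atom is carbon in the formyl, methyl and trifluoromethyl groups. It is nitrogen in the nitro group. It is oxygen in the methoxy group. Then I sort them a second way. The formyl and nitro groups each have a double bond to oxygen on the atom joined to C7. The methyl and trifluoromethyl groups have single bonds there, to three hydrogens in one case and three fluorines in the other. The methoxy group reaches its methyl through oxygen. In every member the atom joined to C7 stands two bonds from C2. Once the ring is closed, it also stands two bonds from C3. N6 and O9 stay three bonds away from it.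

That is all the drawing gives me. I take up the forecaster's reasoning next. The forecaster reasoned that the nitrone would give electron density and, probably mistakenly, that C3 would attack C7 as a nucleophile; the nucleophilic end of a nitrone is the oxygen. The forecaster judged that the barrier would depend on how well the group on C7 would make that carbon accept electron density, mistaking C7 for the electrophilic end, which with a π acceptor such as nitro or formyl is the far carbon, C2. It reasoned that the nitro group would be the strongest acceptor and should give the lowest barrier. The formyl group should come second as a somewhat weaker conjugating acceptor. The trifluoromethyl group should come third because it would withdraw by induction alone. The methyl group should come fourth because it would offer no acceptor help. The methoxy group should come last because, in the forecaster's view, it would put electron density on C7; that site is probably mistaken, since a methoxy group gives its π density mainly to C2.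

Time for energies. What follows is electronic energy at ωB97M-V/def2-TZVP on geometries from B3LYP-D3(BJ)/def2-SVP in the gas phase, with each barrier counted from the separated molecules, wherever nothing else is named. The barriers come next. The blind forecast that the barriers would rise in the order the nitro member, the formyl member, the trifluoromethyl member, the methyl member and the methoxy member holds: in rising order of the barrier in electronic energy above the separated molecules at ωB97M-V/def2-TZVP//B3LYP-D3(BJ)/def2-SVP in the gas phase: the nitro member, 2.7 kcal/mol; the formyl member, 4.6 kcal/mol; the trifluoromethyl member, 5.8 kcal/mol; the methyl member, 11.3 kcal/mol; the methoxy member, 16.1 kcal/mol. Across the five I note a range of 13.4 kcal/mol between the lowest and the highest value of the barrier in electronic energy above the separated molecules at ωB97M-V/def2-TZVP//B3LYP-D3(BJ)/def2-SVP in the gas phase in the series. Beside it stands a range of 13.0 kcal/mol between the lowest and the highest value of the barrier in electronic energy above the separated molecules at B3LYP-D3(BJ)/def2-SVP in the gas phase in the series.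

Now the reaction energies. In rising order of the reaction energy in electronic energy between the separate, relaxed molecules of the two sides at ωB97M-V/def2-TZVP//B3LYP-D3(BJ)/def2-SVP in the gas phase: the trifluoromethyl member, -40.7 kcal/mol; the nitro member, -39.4 kcal/mol; the methyl member, -38.1 kcal/mol; the formyl member, -35.9 kcal/mol; the methoxy member, -34.1 kcal/mol. Does the reaction energy go along with the barrier here? Among the five members, in seven of the ten pairs that differ in both, the lower barrier in electronic energy above the separated molecules at ωB97M-V/def2-TZVP//B3LYP-D3(BJ)/def2-SVP in the gas phase goes with the lower reaction energy between the separate, relaxed molecules of the two sides, in the other three with the higher: the two do not go one way together.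

I turn to the transition state itself. Take the new bond C3-C7. In rising order of the length of C3-C7 at the transition state: the methoxy member, 2.09 Å; the methyl member, 2.18 Å; the trifluoromethyl member, 2.23 Å, and the formyl member, 2.26 Å, and the nitro member, 2.26 Å, about the same. Does that distance go along with the barrier? Among the five members, in every pair that differs in both, the lower barrier in electronic energy above the separated molecules at ωB97M-V/def2-TZVP//B3LYP-D3(BJ)/def2-SVP in the gas phase goes with the longer C3-C7 distance at the transition state; in three further pairs the barrier differs though that distance does not.

Now the other new bond, O9-C2. In rising order of the length of O9-C2 at the transition state: the nitro member, 1.99 Å, and the formyl member, 2.02 Å, about the same; the trifluoromethyl member, 2.10 Å; the methoxy member, 2.16 Å; the methyl member, 2.20 Å. Does this distance go along with the barrier too? Among the five members, in eight of the nine pairs that differ in both, the lower barrier in electronic energy above the separated molecules at ωB97M-V/def2-TZVP//B3LYP-D3(BJ)/def2-SVP in the gas phase goes with the shorter O9-C2 distance at the transition state, in the other one with the longer; in one further pair the barrier differs though that distance does not.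

Bond orders next. The bond orders are of Wiberg's kind, in the IAO basis, at B3LYP-D3(BJ)/def2-SVP. I go member by member and ask how far each new bond has come.

I take the nitro member. C3-C7 stands at 30% of its change in bond order at the transition state of the nitro member, and O9-C2 stands at 40% of its change in bond order. The transition state of the nitro member is early.

The formyl member goes beside it. C3-C7 stands at 32% of its change in bond order at the transition state of the formyl member, and O9-C2 stands at 40% of its change in bond order. The transition state of the formyl member is early.

The trifluoromethyl member needs a line of its own. C3-C7 stands at 35% of its change in bond order at the transition state of the trifluoromethyl member, and O9-C2 stands at 35% of its change in bond order. At the transition state of the trifluoromethyl member, O9-C2 and C3-C7 are about equally far along. The transition state of the trifluoromethyl member is early.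

On to the methyl member. C3-C7 stands at 39% of its change in bond order at the transition state of the methyl member, and O9-C2 stands at 32% of its change in bond order. The transition state of the methyl member is early.

The methoxy member remains. C3-C7 stands at 44% of its change in bond order at the transition state of the methoxy member, and O9-C2 stands at 36% of its change in bond order. The transition state of the methoxy member is central.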